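Start with what you can read straight off the drawing. You have a nitrone, `CC(=O)/[CH:5]=[N+:1](/C)[O-:6]`, and an alkyne, `c1ccc([C:3]#[CH:9])nc1`. On the nitrone, C5 carries an acetyl group and one hydrogen, and it is double-bonded to N1. N1 carries a methyl group and O6, with the formal positive charge on N1 and the formal negative charge on O6. On the alkyne, C3 carries a pyridine ring, attached through the ring carbon next to the ring nitrogen, and C9 carries only a hydrogen. So the nitrone has two different ends, a carbon and an oxygen, and the triple bond has two different ends as well. What does that give you? Two ways of joining the same pair of molecules.

One is the substituted carbon at carbon path, where the pyridine-bearing carbon meets the nitrone carbon: `CC(=O)/[CH:5]=[N+:1](/C)[O-:6].c1ccc([C:3]#[CH:9])nc1>>CC(=O)[C@H:5]1[N:1](C)[O:6][CH:9]=[C:3]1c1ccccn1`. Here C5-C3 forms and O6-C9 forms, and the acetyl-bearing C5 ends up bonded to the pyridine-bearing C3. The other is the substituted carbon at oxygen path, which swaps the alkyne's ends: `CC(=O)/[CH:5]=[N+:1](/C)[O-:6].c1ccc([C:3]#[CH:9])nc1>>CC(=O)[C@@H:5]1[N:1](C)[O:6][C:3](c2ccccn2)=[CH:9]1`. Here C5-C9 forms and O6-C3 forms, and the pyridine ring stands on the carbon bonded to O6. Each product is a five-membered ring of C5, N1, O6, C3 and C9.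

Which would you bet on from the structures alone? The blind forecaster reasoned that the empty orbital of the nitrone would be weighted on C5 and the filled orbital of the alkyne on C9. It thought that pairing these two ends would give the better orbital match. It argued that the pyridine ring on C3 would stabilize the partial positive character developing at the carbon bonded to oxygen. It also reasoned that C5 would meet a bare terminus on that path, sparing the acetyl-bearing carbon a pyridine-bearing neighbour. The forecaster expected that the substituted carbon at oxygen path would have the lower barrier, and it guessed the size of the gap.

Energies are given in electronic energy at ωB97M-V/def2-TZVP//B3LYP-D3(BJ)/def2-SVP in the gas phase and a barrier is counted from the separated molecules, unless something else is named. The blind forecast that the substituted carbon at oxygen path would have the lower barrier does not hold: the barrier in electronic energy above the separated molecules at ωB97M-V/def2-TZVP//B3LYP-D3(BJ)/def2-SVP in the gas phase on the substituted carbon at carbon path, 9.6 kcal/mol, is lower than that on the substituted carbon at oxygen path, 11.0 kcal/mol. On the size of the gap, the blind forecast of 2.5 kcal/mol for the gap by which the substituted carbon at oxygen path would lie below the other, both barriers taken in electronic energy above the separated molecules at ωB97M-V/def2-TZVP//B3LYP-D3(BJ)/def2-SVP in the gas phase, came out 3.9 kcal/mol too large.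

What do the two transition states look like? In each, the reacting atoms form a ring of five atoms, and the acetyl group on C5 is s-trans: its oxygen lies on the side of its bond to C5 away from the double bond C5-N1. How far have the new bonds come? Charges are IAO charges and bond orders are Wiberg bond orders in the IAO basis, at B3LYP-D3(BJ)/def2-SVP. The saddle point of the carbon at carbon path shows C5-C3 at 2.24 Å and O6-C9 at 1.99 Å at the transition state of the substituted carbon at carbon path, and at the transition state of the substituted carbon at carbon path, O6-C9 and C5-C3 are about equally far along. On the other path, the optimised structure has C5-C9 at 2.06 Å and O6-C3 at 2.24 Å at the transition state of the substituted carbon at oxygen path, and at the transition state of the substituted carbon at oxygen path, C5-C9 is further along than O6-C3. And where do these structures stand along the way from reactants to products? The transition state is early in both paths.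

Now set the two paths side by side: the substituted carbon at carbon path is favoured over the substituted carbon at oxygen path, of the paths computed. The barrier in electronic energy above the separated molecules at ωB97M-V/def2-TZVP//B3LYP-D3(BJ)/def2-SVP in the gas phase of the substituted carbon at carbon path lies 1.4 kcal/mol below that of the substituted carbon at oxygen path.

What do you see at the atoms themselves? Begin with the oxygen end of the nitrone: the charge on O6 at the transition state of the substituted carbon at carbon path, -0.39 e, is more positive than that at the transition state of the substituted carbon at oxygen path, -0.42 e. And at its carbon end? The charge on C5 at the transition state of the substituted carbon at oxygen path, -0.08 e, and that at the transition state of the substituted carbon at carbon path, -0.08 e, are about the same. The alkyne carbons come next, and the carbon at carbon path shows C3 with a charge of -0.08 e at the transition state of the substituted carbon at carbon path and C9 with a charge of -0.13 e. The other path shows C9 with a charge of -0.22 e at the transition state of the substituted carbon at oxygen path and C3 with a charge of 0.01 e.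

What about the two products? The reaction energy in electronic energy between the separate, relaxed molecules of the two sides at ωB97M-V/def2-TZVP//B3LYP-D3(BJ)/def2-SVP in the gas phase on the substituted carbon at oxygen path, -53.7 kcal/mol, and that on the substituted carbon at carbon path, -54.4 kcal/mol, are about the same. And the barriers at the level used for the geometries? The barrier in electronic energy above the separated molecules at B3LYP-D3(BJ)/def2-SVP in the gas phase on the substituted carbon at oxygen path, 6.7 kcal/mol, and that on the substituted carbon at carbon path, 5.9 kcal/mol, are about the same.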